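Which bonds have to be made and broken, and between which labelled atoms, can be read from the step as drawn: `CC(=O)O/[CH:6]=[CH:7]/[CH:5]=[CH2:2].c1ccc([CH:3]=[S:8])cc1>>CC(=O)O[C@@H:6]1[CH:7]=[CH:5][CH2:2][C@@H:3](c2ccccc2)[S:8]1`. The step drawn here, read from left to right, is a hetero-Diels-Alder reaction of a diene with a thiocarbonyl compound. Two bonds form: C2-C3 joins the methylene end of the diene to the thiocarbonyl carbon, and C6-S8 joins the other end of the diene to the sulfur. No pair of atoms bonded on the left is parted on the right. C3-S8 drops to a single bond. C7-C6 and C2-C5 each drop to a single bond, and C5-C7 rises to a double bond.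

On the left stand two molecules. The diene `CC(=O)O/[CH:6]=[CH:7]/[CH:5]=[CH2:2]` is an open chain of four carbons, C6, C7, C5 and C2, drawn as the E isomer at C7-C6; C6 carries one hydrogen and an acetoxy group, bound through its ester oxygen. The thiocarbonyl compound `c1ccc([CH:3]=[S:8])cc1` has one hydrogen and a phenyl group on C3.

On the right stands one molecule, `CC(=O)O[C@@H:6]1[CH:7]=[CH:5][CH2:2][C@@H:3](c2ccccc2)[S:8]1`, a six-membered ring with sulfur as its one heteroatom. Within that ring, S8 is bonded to two carbons, C6 and C3. C6 keeps its acetoxy group and C3 its phenyl group, and each of these two carbons is a stereocentre, drawn with a defined configuration. C2 is a ring methylene group.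

The two levels differ in how the energy is computed, not in the structures: the geometries are those of B3LYP-D3(BJ)/def2-SVP; a reaction energy is the difference between the separate, relaxed molecules of the two sides; the comparison is of electronic energies in the gas phase. This step's reaction energy is -34.3 kcal/mol at B3LYP-D3(BJ)/def2-SVP and -39.8 kcal/mol at ωB97M-V/def2-TZVP: the reaction energy shifts by -5.5 kcal/mol. For this class (160 counted steps), the shift has its median at -3.8 kcal/mol; -5.9 kcal/mol to -1.6 kcal/mol holds eight of ten; this step is among those counted and lies inside that span. With a further step of this class in hand, take 3.8 kcal/mol off its reaction energy at B3LYP-D3(BJ)/def2-SVP to estimate the one at ωB97M-V/def2-TZVP, with a margin of 2.2 kcal/mol, that span's farthest reach from its median; it is the shift's spread that the margin measures: how near either level comes to the true value is another matter; 2.2 kcal/mol of margin on a median of 3.8 kcal/mol is more than half: what carries to a further step is the direction of the shift more than its size. Worked on this step, -34.3 kcal/mol less 3.8 kcal/mol makes -38.1 kcal/mol; the calculation at ωB97M-V/def2-TZVP has -39.8 kcal/mol; the two values lie 1.7 kcal/mol apart, inside the margin; if the 3.8 kcal/mol is left out, the gap comes to 5.5 kcal/mol.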